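Student: If I only have the drawn structures of this step, how high a barrier and what kind of transition state can I read from them, and how does that compare with the calculation?

Tutor: Let us begin where the forecaster began. On seeing the structures, the forecaster pictured a square of four atoms in which an amino group walks across from one carbon to the other. Here is the reaction with its labels: `C=[C:1](C)[NH:2][CH:3](N)[NH2:5]>>[H]/[N:2]=[CH:3]/N.C=[C:1](C)[NH2:5]`. The reactant `C=[C:1](C)[NH:2][CH:3](N)[NH2:5]` carries three nitrogens on C3, and one of them, N2, links C3 to the alkene carbon C1. On the product side C1 holds N5, and N2 stays with C3. So C1-N5 forms, N2-C1 breaks and C3-N5 breaks, and the link between C3 and N2 is drawn as a double bond in `[H]/[N:2]=[CH:3]/N`, while the other fragment is `C=[C:1](C)[NH2:5]`. The four reacting atoms C1, N2, C3 and N5 close a ring of four atoms at the transition state.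

Now the reasoning toward the barrier. The forecaster reasoned that a group transfer across so small an array would be geometrically and orbitally awkward, so that the climb should be costly without a medium to support charge separation. The forecaster thought that the nitrogens on C3 would support the developing imine and would help the amino group to leave. The forecaster argued that C1 would be rich in electrons through its double bond and methyl group (probably a mistake, since the electron-rich end of this enamine is the terminal alkene carbon), and that it should therefore accept N5 reluctantly. From these opposing thoughts it reasoned toward its value for the barrier.

Then the geometry. The forecaster expected the two breaking bonds to be stretched about equally at the saddle point. It reasoned that C3-N5 should be the more broken of the two, since the neighbouring lone pairs would push it out, and that N2-C1 should be somewhat the shorter. As to where the saddle point lies, the forecaster assumed that the step would be roughly thermoneutral, so the transition state should sit centrally between the two ends.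

That is all one can do with the drawing, and the computed geometry comes next. In the reactant minimum the two bonds that are to break appear as N2-C1 at 1.39 Å at the reactant end of the path and C3-N5 at 1.47 Å. At the saddle point the optimised structure has N2-C1 at 1.75 Å at the transition state. On this length, the forecast of 1.95 Å for N2-C1 is 0.20 Å longer than the calculated value. The other breaking bond is found as C3-N5 at 1.66 Å. The forecast of 2.05 Å for C3-N5 is 0.39 Å longer than the calculated value. The new bond shows up as C1-N5 at 1.57 Å, and once the products are reached it is C1-N5 at 1.41 Å at the product end of the path.

Student: And how far have the bonds actually changed at that point?

Tutor: For that we need a measure, and the convention is this: bond orders are Wiberg bond orders in the IAO basis and charges are IAO charges, at B3LYP-D3(BJ)/def2-SVP. By that measure, C1-N5 stands at 73% of its change in bond order at the transition state, and N2-C1 stands at 47% of its change in bond order. For the third bond, C3-N5 stands at 29% of its change in bond order. The guess that C3-N5 would be the more broken bond, and N2-C1 the shorter, does not hold. About the sequence of events, along the path N2-C1 lags behind C1-N5, and along the path C3-N5 lags behind C1-N5. Across the ring, the three forming and breaking bonds have made 49% of their change in bond order on average at the transition state. Concerning the place of the saddle point, the blind forecast that the transition state would be central holds: the saddle point is central.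

Student: Then the energy is what remains.

Tutor: Yes, and a convention comes before it: unless something else is named, an energy here is an electronic energy at ωB97M-V/def2-TZVP on geometries from B3LYP-D3(BJ)/def2-SVP in the gas phase, and a barrier is counted from the minimum at the reactant end of the path. The two ends of the path are joined by a reaction energy in electronic energy between the minima at the two ends of the path at ωB97M-V/def2-TZVP//B3LYP-D3(BJ)/def2-SVP in the gas phase that comes to -3.2 kcal/mol. Between them the calculation finds a 67.1 kcal/mol barrier in electronic energy above the minimum at the reactant end of the path at ωB97M-V/def2-TZVP//B3LYP-D3(BJ)/def2-SVP in the gas phase. For the height of the climb, the blind forecast of 48.0 kcal/mol for the barrier in electronic energy above the minimum at the reactant end of the path at ωB97M-V/def2-TZVP//B3LYP-D3(BJ)/def2-SVP in the gas phase lies 19.1 kcal/mol under the calculated value.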